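`O=[N+]([O-])c1ccc([C:11]2=[CH:10][C@H:1]3[O:2][C:4](=O)[C@:8]2(F)[CH:5]=[CH:9]3)cc1`

The fluorine stands on C8, which also carries the carbonyl carbon C4 of the bridging ester group. Next to C8 sits C11, which bears the nitrophenyl group and is drawn double-bonded to C10. The other bridgehead, C1, carries one hydrogen and the ring oxygen O2. The reaction as drawn is `O=[N+]([O-])c1ccc([C:11]2=[CH:10][C@H:1]3[O:2][C:4](=O)[C@:8]2(F)[CH:5]=[CH:9]3)cc1>>O=[C:4]=[O:2].O=[N+]([O-])c1ccc(-[c:11]2[c:8](F)[cH:5][cH:9][cH:1][cH:10]2)cc1`. The step drawn here, read from left to right, is a retro-Diels-Alder loss of carbon dioxide from the bicyclic adduct of a 2-pyrone and an alkyne. The bonds C8-C4 and C1-O2 break, and O2-C4 rises to a double bond as carbon dioxide leaves. The carbons C1, C10, C11, C8, C5 and C9 end as a benzene ring.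

From these structures one would expect a large driving force. The forecaster reasoned that the new benzene ring should give back a great deal of stabilization, and that the departing carbon dioxide should be an exceptionally stable small molecule. It concluded that the reaction energy would be strongly downhill. The forecaster argued that two sigma bonds would have to stretch at once. It thought that the saddle point should already feel part of the new stabilization, and that the bicyclic skeleton should be preorganized for the motion. It concluded that the barrier would come from these opposing effects.

For the numbers that now come, the level is ωB97M-V/def2-TZVP//B3LYP-D3(BJ)/def2-SVP in the gas phase and the energies are given in electronic energy, unless something else is named; a barrier is counted from the reactant at its lowest located minimum. The climb to the saddle point comes out as a barrier in electronic energy above the reactant at its lowest located minimum at ωB97M-V/def2-TZVP//B3LYP-D3(BJ)/def2-SVP in the gas phase that comes to 18.9 kcal/mol. The blind forecast of 26.0 kcal/mol for the barrier in electronic energy above the reactant at its lowest located minimum at ωB97M-V/def2-TZVP//B3LYP-D3(BJ)/def2-SVP in the gas phase came out 7.1 kcal/mol too high.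

The bare electronic energy is the first kind of energy in a series. With zero-point energy in the count, the calculation has a barrier in electronic energy with zero-point energy above the reactant at its lowest located minimum at ωB97M-V/def2-TZVP//B3LYP-D3(BJ)/def2-SVP in the gas phase that comes to 17.3 kcal/mol. Going from electronic energy to electronic energy with zero-point energy at B3LYP-D3(BJ)/def2-SVP in the gas phase lowers the barrier, counted from the reactant at its lowest located minimum, by 1.6 kcal/mol.

The enthalpy of activation is the heat taken up at constant pressure in going from the reactant to the saddle point, with vibrational energy counted in. Here the saddle point stands at a barrier in enthalpy above the reactant at its lowest located minimum at ωB97M-V/def2-TZVP//B3LYP-D3(BJ)/def2-SVP in the gas phase that comes to 17.4 kcal/mol. Going from electronic energy to enthalpy at B3LYP-D3(BJ)/def2-SVP in the gas phase lowers the barrier, counted from the reactant at its lowest located minimum, by 1.5 kcal/mol.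

Free energy is the next kind, and for it the calculation yields a barrier in free energy (harmonic, 1 atm) above the reactant at its lowest located minimum at ωB97M-V/def2-TZVP//B3LYP-D3(BJ)/def2-SVP in the gas phase that comes to 17.1 kcal/mol. Going from electronic energy to free energy (harmonic, 1 atm) at B3LYP-D3(BJ)/def2-SVP in the gas phase lowers the barrier, counted from the reactant at its lowest located minimum, by 1.8 kcal/mol. With the low modes treated after Grimme, the climb is a barrier in free energy (low modes after Grimme, 1 atm) above the reactant at its lowest located minimum at ωB97M-V/def2-TZVP//B3LYP-D3(BJ)/def2-SVP in the gas phase that comes to 17.1 kcal/mol. A change of standard state brings a barrier in free energy (harmonic, 1 M) above the reactant at its lowest located minimum at ωB97M-V/def2-TZVP//B3LYP-D3(BJ)/def2-SVP in the gas phase that comes to 17.1 kcal/mol. Both changes at once bring a barrier in free energy (low modes after Grimme, 1 M) above the reactant at its lowest located minimum at ωB97M-V/def2-TZVP//B3LYP-D3(BJ)/def2-SVP in the gas phase that comes to 17.1 kcal/mol.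

The zero can be moved as well, and the same saddle point then stands at a barrier in electronic energy above the minimum at the reactant end of the path at ωB97M-V/def2-TZVP//B3LYP-D3(BJ)/def2-SVP in the gas phase that comes to 18.4 kcal/mol.

The step leads to a reaction energy in electronic energy between the separate, relaxed molecules of the two sides at ωB97M-V/def2-TZVP//B3LYP-D3(BJ)/def2-SVP in the gas phase that comes to -47.5 kcal/mol. The blind forecast of -42.0 kcal/mol for the reaction energy in electronic energy between the separate, relaxed molecules of the two sides at ωB97M-V/def2-TZVP//B3LYP-D3(BJ)/def2-SVP in the gas phase came out 5.5 kcal/mol too high. Its path shows a reaction energy in electronic energy between the minima at the two ends of the path at ωB97M-V/def2-TZVP//B3LYP-D3(BJ)/def2-SVP in the gas phase that comes to -51.4 kcal/mol. That path also shows a reaction energy in electronic energy between the minima at the two ends of the path at B3LYP-D3(BJ)/def2-SVP in the gas phase that comes to -56.8 kcal/mol.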